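Methyl member: `C[C:5]1=[CH:11][C@@H:4]2[C:8](=O)[O:1][C@H:7]1[C:6](Br)=[C:9]2C>>C[c:5]1[cH:11][cH:4][c:9](C)[c:6](Br)[cH:7]1.O=[C:8]=[O:1]`. Methoxy member: `CO[C:5]1=[CH:11][C@H:4]2[C:8](=O)[O:1][C@@H:7]1[C:6](Br)=[C:9]2C>>CO[c:5]1[cH:11][cH:4][c:9](C)[c:6](Br)[cH:7]1.O=[C:8]=[O:1]`. As drawn, from left to right, either reaction is a retro-Diels-Alder loss of carbon dioxide from the bicyclic adduct of a 2-pyrone and an alkyne.

Same in both: the reactant is a bicycle with bridgeheads C4 and C7, each carrying one hydrogen. Three bridges join them: the alkene C11-C5, the alkene C9-C6, and the lactone bridge, in which the carbonyl carbon C8 sits on C4 and the ring oxygen O1 sits on C7. Bromine is on C6 and a methyl group is on C9, in both reactions. Two bonds break, C4-C8 and C7-O1, and those are the drawn changes to the skeleton: no new bond links two atoms that were apart. O1-C8 rises to a double bond, and the C8-O1 bridge leaves as carbon dioxide. The one group that changes is on C5: methyl in the methyl member, methoxy in the methoxy member. C5 is in neither breaking bond. It is bonded to C7, so the group sits next to a reacting atom. The six-membered carbon ring stays in one piece and comes out as a benzene ring. The methyl member gives a bromobenzene with methyl groups on C5 and C9; the methoxy member gives one with methoxy on C5 and methyl on C9. Carbon dioxide is the second product of each.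

One set of geometries, from B3LYP-D3(BJ)/def2-SVP, serves both kinds of energy, and the harmonic frequencies come from there too; the two barriers have the same kind of zero: the reactant at its lowest located minimum; the numbers compared are barriers at B3LYP-D3(BJ)/def2-SVP in the gas phase; which barrier is the lower is said only for gaps over 1.0 kcal/mol; 298.15 K and 1 atm, ideal gas, are the conditions of the free energies. In electronic energy, the methyl member has a barrier of 16.3 kcal/mol and the methoxy member one of 17.8 kcal/mol; the gap is 1.5 kcal/mol, and the lower barrier is the methyl member's. The methyl member's barrier stands at 14.0 kcal/mol and the methoxy member's at 15.5 kcal/mol in free energy: the two lie 1.5 kcal/mol apart, and the methyl member has the lower barrier. The methyl member's barrier moves by -2.3 kcal/mol from electronic energy to free energy, the methoxy member's by -2.3 kcal/mol: taken as the methoxy member's barrier less the methyl member's, the gap is +1.5 kcal/mol before the change and after, the same to the tenth. Among 329 counted pairs that 247 reactions of the class form, the median size of a barrier's move is 1.9 kcal/mol, that of a gap's move 0.2 kcal/mol; 0.4 kcal/mol or less is the move of eight gaps in ten; of the 129 pairs with a called gap in electronic energy the order is the same in free energy for 103, the other way round for none and too close to call for 26; this pair is one of those counted. If a further pair of this class is in question, what the gap is in electronic energy serves as the estimate in free energy, and eight of ten stay within 0.4 kcal/mol of that; a single barrier is another matter: its median move, 1.9 kcal/mol, is at least twice the gap's, 0.2 kcal/mol; what is counted is what the change of the kind of energy does to a pair's gap, not the error of the harmonic treatment. This pair's own move of the gap, 0.0 kcal/mol, lies within the 0.4 kcal/mol that covers eight cases of ten; the pair's order holds: the methyl member has the lower barrier in electronic energy and in free energy.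

How often such an estimate holds was counted on some computed cases of the class; for further cases it may hold less often.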